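`C[S:1][O:2][CH2:6][C:8]#[C:9]c1cccc(C#N)c1`

The ring of atoms in which the bonds change is a ring of five reacting atoms at the saddle point, S1, O2, C6, C8 and C9, in this reaction: `C[S:1][O:2][CH2:6][C:8]#[C:9]c1cccc(C#N)c1>>C[S@:1](=[O:2])[C:9](c1cccc(C#N)c1)=[C:8]=[CH2:6]`. The step drawn here, read from left to right, is a [2,3]-sigmatropic rearrangement of a propargylic sulfenate to an allenyl sulfoxide.

What is the starting molecule? It is `C[S:1][O:2][CH2:6][C:8]#[C:9]c1cccc(C#N)c1`, an open chain with a methyl group at one end and a benzene ring at the other. S1 carries the methyl group and has a single bond to O2. O2 links S1 to the methylene carbon C6, which carries two hydrogens and has a single bond to C8. C8 and C9 share a triple bond.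

What sits at the reacting atoms beyond the chain itself? C9 carries the benzene ring, and a cyano group stands meta to C9 on that ring. C8 carries no substituent. Neither the methyl group nor the cyano group has a bond on the list of changes.

Which bonds change? C9-S1 forms, and this new bond joins the two ends of the chain of reacting atoms. C6-O2 breaks, which parts the oxygen from the methylene carbon. O2-S1 rises to a double bond. C8-C6 rises to a double bond. C9-C8 drops to a double bond from the triple bond of the reactant.

What is new in the product? It is `[CH2:6]=[C:8]=[C:9](c1cccc(C#N)c1)[S@:1](C)=[O:2]`, drawn with a defined configuration at S1. S1 now bears the methyl group, O2 as its sulfoxide oxygen, and C9. C9, C8 and C6 now form an allene, with C6 as its methylene end.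

In this class one molecule passes through the saddle point; level, geometries and harmonic frequencies: B3LYP-D3(BJ)/def2-SVP, gas phase; both barriers count from the reactant at its lowest located minimum. The energy that vibrations keep at absolute zero, the zero-point energy, differs between starting point and saddle point: that difference is added. A correction of -1.6 kcal/mol leads from 21.2 kcal/mol in electronic energy to 19.6 kcal/mol with zero-point energy. In the 66 reactions counted for this class the median correction is -1.5 kcal/mol, four in five from -1.8 kcal/mol to -1.3 kcal/mol. What to try on a further reaction of the class: take off 1.5 kcal/mol, allow a margin of 0.3 kcal/mol; at least four cases in five stayed inside that. For this reaction the median correction gives 19.7 kcal/mol, the computed barrier 19.6 kcal/mol: a gap of 0.1 kcal/mol, inside the margin.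

How often such an estimate holds was counted on some computed cases of the class; for further cases it may hold less often.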